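`C[C:2]1=[N:9][CH:4]=[C:8](C)C(=O)C1`

Look at the bonds with me, by their labels. C2-C8 forms: that is the one new bond. Around it, C8-C4 drops to a single bond, C4-N9 rises to a double bond, and C2-N9 drops to a single bond. The whole change, written with labels, is `C[C:2]1=[N:9][CH:4]=[C:8](C)C(=O)C1>>C[C:2]12CC(=O)[C:8]1(C)[CH:4]=[N:9]2`.

What do you start from? The reactant `C[C:8]1=[CH:4][N:9]=[C:2](C)CC1=O` is a six-membered ring that holds a ketone, a methylene group and the chain C2, N9, C4, C8, with a methyl group on C2 and another on C8. What do you end with? The product `C[C:2]12CC(=O)[C:8]1(C)[CH:4]=[N:9]2` has C2 and C8 joined across that ring, so two four-membered rings share the new bond. One of them holds the ketone; the other holds the nitrogen atom. At the saddle point the reacting atoms form a ring of four atoms: C2, N9, C4 and C8.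

The saddle point and the minima on both sides of it were optimised at B3LYP-D3(BJ)/def2-SVP in the gas phase. Every other level you are about to meet is a single point on those geometries. Now the questions. How high is the barrier of this ring closure? And how far does that number move when you change the level and keep the geometries?

You need a convention at this point: energies are given in electronic energy at B3LYP-D3(BJ)/def2-SVP in the gas phase, unless something else is named, and a barrier is counted from the minimum at the reactant end of the path.

Take the shifts, one level after another. Begin by switching off the dispersion term and nothing else: at B3LYP-D3(BJ)/def2-SVP, in electronic energy, the D3(BJ) dispersion term moves the barrier, counted from the minimum at the reactant end of the path, by 0.3 kcal/mol, which counts as about the same. Next, go to another level with its own basis set: in electronic energy in the gas phase, the change from B3LYP-D3(BJ)/def2-SVP to M06-2X/def2-TZVP//B3LYP-D3(BJ)/def2-SVP moves the barrier, counted from the minimum at the reactant end of the path, by 0.9 kcal/mol, which counts as about the same. And the last level in the row? There, in electronic energy in the gas phase, the change from B3LYP-D3(BJ)/def2-SVP to ωB97M-V/def2-TZVP//B3LYP-D3(BJ)/def2-SVP lowers the barrier, counted from the minimum at the reactant end of the path, by 2.5 kcal/mol.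

With the shifts in your notes, you can take down the barriers themselves, in the same order of levels: the calculation gives that on the geometries optimised at B3LYP-D3(BJ)/def2-SVP, the saddle point's and those of the minima on both sides, the barrier in electronic energy above the minimum at the reactant end of the path in the gas phase comes to 56.7 kcal/mol at B3LYP-D3(BJ)/def2-SVP, 57.0 kcal/mol at B3LYP/def2-SVP, 55.8 kcal/mol at M06-2X/def2-TZVP and 54.2 kcal/mol at ωB97M-V/def2-TZVP.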